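Which groups sit at the reacting atoms, as drawn? The structures give the answer: `C[C:4](=[O:6])[C:9](C1CCC1)=[C:2]=[O:10].C[C:8](C(F)(F)F)=[O:3]>>C[C:4]1=[C:9](C2CCC2)[C:2](=[O:10])[O:3][C@:8](C)(C(F)(F)F)[O:6]1`. As drawn, from left to right, this step is a [4+2] cycloaddition of an alpha-oxoketene with a carbonyl compound to a 1,3-dioxin-4-one.

What does the ketene bring? C9 carries a cyclobutyl group, a four-membered carbon ring joined through one of its ring carbons, and C9 stands between two further carbons. On one side lies C4, which bears a methyl group and a double bond to O6. On the other side lies C2, the central carbon of the ketene unit, double-bonded to C9 and to O10 and bearing no other group. O6 and C2 are the two ends of the four-atom chain O6, C4, C9, C2.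

What does the ketone bring? C8 carries a methyl group and a trifluoromethyl group, along with its double bond to O3. Both groups stay on C8 in the product.

Which bonds form? There are two, O6-C8 and C2-O3. O6 of the ketene partner joins the ketone carbon, and O3 of the ketone joins the ketene carbon C2. No bond breaks.

Which bonds change their order? O6-C4 drops to a single bond, C9-C2 drops to a single bond, C8-O3 drops to a single bond, and C4-C9 rises to a double bond.

What is new in the product? A six-membered ring of C4, C9, C2, O3, C8 and O6 contains both new bonds. C8 now bears four different groups: methyl, trifluoromethyl, O3 and O6. C2 now bears O3 beside its carbonyl oxygen O10.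

Gas phase, electronic energies, barriers from the separated molecules; the geometries come from B3LYP-D3(BJ)/def2-SVP. Between B3LYP-D3(BJ)/def2-SVP and B3LYP-D3(BJ)/def2-TZVP this step's barrier moves by +5.3 kcal/mol: from 3.1 kcal/mol to 8.4 kcal/mol. The 56 steps of its class computed alike show +4.4 kcal/mol in the median for that change, eight of ten between +3.5 kcal/mol and +5.3 kcal/mol: this step lies at the upper edge of that span. A next step of this class computed alike: its barrier at B3LYP-D3(BJ)/def2-SVP plus the class's median, give or take 0.9 kcal/mol, is what to expect at B3LYP-D3(BJ)/def2-TZVP: it held in eight of ten or more of these steps. On this step itself 3.1 kcal/mol with the median added gives 7.5 kcal/mol, 0.9 kcal/mol from the 8.4 kcal/mol at B3LYP-D3(BJ)/def2-TZVP: within that allowance; with nothing added the two barriers lie 5.3 kcal/mol apart; this step is one of the 56 steps counted.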